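A forecaster working from the drawing alone could see the atoms, their connections and the bonds that change, and it could see no number of the calculation: no energy, no distance, no bond order. The step is `Clc1ccc([CH:7]=[N+:3]=[N-:8])cc1.N#CC[C:1]#[CH:4]>>N#CC[C:1]1=[CH:4][N:8]=[N:3][C@@H:7]1c1ccc(Cl)cc1`. As drawn, from left to right, this step is a 1,3-dipolar cycloaddition of a diazo compound to an alkyne. Partner A is `[N-:8]=[N+:3]=[CH:7]c1ccc(Cl)cc1`, which bears N3, C7 and N8, and partner B is `[CH:4]#[C:1]CC#N`, which bears C1 and C4.

As drawn, C7 carries a hydrogen and the chlorophenyl ring, and it is joined to N3, which bears the formal positive charge. N8 stands at the end of that chain with the formal negative charge. In partner B, C1 is the internal alkyne carbon and bears the cyanomethyl group, while C4 is the terminal alkyne carbon and bears a hydrogen. Two bonds form, C7-C1 and N8-C4, so a five-membered ring closes from C1, C4, N8, N3 and C7, and the aryl group stands on a new stereocentre at C7. The drawn product has a double bond between C1 and C4 and another between N3 and N8, and C7-N3 drops to a single bond.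

From these structures the forecaster reasoned that the diazo carbon C7 is the nucleophilic end of the dipole. It reasoned that the chlorophenyl group stabilises that carbon by conjugation. The carbon end should therefore lead the bonding, and the nitrogen end should lag. C7-C1 should be the shorter of the two forming bonds at the transition state, and N8-C4 should be the longer. The forecaster judged the alkyne only weakly activated, since the cyanomethyl group should withdraw electrons through one saturated carbon. The forecaster thought the partners otherwise unactivated, and it reasoned from that to a figure for the barrier. The forecaster expected ring formation to be strongly exothermic. The transition state should therefore sit on the early side of the path, and both forming bonds should still be extended there.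

The calculation can now speak to these points one at a time. In the calculation the path has a single stage, and the transition state carries a single imaginary frequency of 463i cm-1. For the bond between the diazo carbon and the internal alkyne carbon, the optimised structure has C7-C1 measuring 2.26 Å at the transition state. The forecast of 2.25 Å for C7-C1 turned out 0.01 Å too short, which counts as a hit. The nitrogen end of the dipole shows N8-C4 measuring 2.25 Å. The forecast of 2.45 Å for N8-C4 turned out 0.20 Å too long. The ring closes with C7-C1 measuring 1.50 Å at the product end of the path and N8-C4 measuring 1.43 Å. The motion that carries the system over the transition state involves both new contacts. C7-C1 makes up 60% of the stretching of the two forming bonds in the imaginary mode, and N8-C4 makes up 40% of the stretching of the two forming bonds in the imaginary mode.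

The bond orders are of Wiberg's kind, in the IAO basis and the charges are IAO charges, at B3LYP-D3(BJ)/def2-SVP. The bond order of C7-C1 at the transition state, 0.29, and that of N8-C4, 0.29, are about the same, and the structure has a synchronicity of 0.94 at the transition state. Among the bonds already present in the partners, the calculation has a bond order of 2.55 for C1-C4 at the transition state, a bond order of 1.26 for C7-N3 and a bond order of 2.28 for N8-N3. How far have the two new bonds come? C7-C1 has made 29% of its change in bond order, and N8-C4 has made 26% of its change in bond order. On average the two forming bonds stand at 28% of their change in bond order. The blind forecast that the transition state would be early holds: the transition state is early.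

What remains is the height of the step. Unless something else is named, an energy here is an electronic energy at PBE0-D3(BJ)/def2-TZVP on geometries from B3LYP-D3(BJ)/def2-SVP in the gas phase and a barrier is counted from the separated molecules. The transition state can be split into the energy spent on deforming each partner and the energy of contact between the deformed pair. The electronic distortion energy of partner A at B3LYP-D3(BJ)/def2-SVP in the gas phase, 17.6 kcal/mol, is larger than that of partner B, 11.1 kcal/mol. The 17.6 kcal/mol of electronic energy to distort partner A, the 11.1 kcal/mol of electronic energy to distort partner B and the electronic interaction energy of -19.6 kcal/mol between them add up to the barrier of 9.1 kcal/mol in electronic energy above the separated molecules at B3LYP-D3(BJ)/def2-SVP in the gas phase. For the whole step the calculation has a reaction energy that comes to -57.2 kcal/mol in electronic energy between the separate, relaxed molecules of the two sides at PBE0-D3(BJ)/def2-TZVP//B3LYP-D3(BJ)/def2-SVP in the gas phase. The climb to the transition state comes out as a barrier of 10.5 kcal/mol in electronic energy above the separated molecules at PBE0-D3(BJ)/def2-TZVP//B3LYP-D3(BJ)/def2-SVP in the gas phase. The blind forecast of 15.0 kcal/mol for the barrier in electronic energy above the separated molecules at PBE0-D3(BJ)/def2-TZVP//B3LYP-D3(BJ)/def2-SVP in the gas phase turned out 4.5 kcal/mol too high.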